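In `CCO[C:9]1=[CH:3][C@@:1](C)([C:8](C)=O)[CH:4]=[CH:2]1>>CCO[C:9]1=[CH:2][C@H:4]([C:8](C)=O)[C:1](C)=[CH:3]1`, the bond C8-C4 has to be made and the bond C8-C1 has to be broken. C8, the carbonyl carbon of the acetyl group, starts on the ring carbon C1, which also bears the methyl group, and ends on the neighbouring ring carbon C4. As drawn, from left to right, this step is a [1,5]-sigmatropic shift of an acyl group around a cyclopentadiene ring. The ring has five carbons, C1, C3, C9, C2 and C4; the ethoxy group stays on C9, the methyl group stays on C1, and C4 carries a hydrogen on both sides of the arrow. Within the ring, C1-C3 rises to a double bond and C2-C9 rises to a double bond, while C4-C2 drops to a single bond and C9-C3 drops to a single bond.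

How high is the barrier to this shift, and which of the two minima lies lower? And how far do those two numbers differ from level to level on one set of structures? The saddle point and the minima on both sides were optimised at B3LYP-D3(BJ)/def2-SVP; each other level here is a single point on those structures. Here the level is B3LYP-D3(BJ)/def2-SVP in the gas phase, energies are told in electronic energy and a barrier is measured from the reactant at its lowest located minimum, save where something else is named. The calculation finds a barrier that comes to 21.9 kcal/mol above the reactant at its lowest located minimum, in electronic energy at B3LYP-D3(BJ)/def2-SVP in the gas phase. The step ends with a reaction energy that comes to -2.6 kcal/mol between the reactant and the product, each at its lowest located minimum, in electronic energy at B3LYP-D3(BJ)/def2-SVP in the gas phase.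

A single point on the same structures yields a barrier that comes to 22.3 kcal/mol above the reactant at its lowest located minimum, in electronic energy at B3LYP/def2-SVP//B3LYP-D3(BJ)/def2-SVP in the gas phase. For the two ends of the step it yields a reaction energy that comes to -3.2 kcal/mol between the reactant and the product, each at its lowest located minimum, in electronic energy at B3LYP/def2-SVP//B3LYP-D3(BJ)/def2-SVP in the gas phase. What does the dispersion term do to the barrier? At B3LYP-D3(BJ)/def2-SVP, in electronic energy, the D3(BJ) dispersion term moves the barrier, counted from the reactant at its lowest located minimum, by 0.4 kcal/mol: the two values count as about the same.

Another single point on the same structures brings a barrier that comes to 22.9 kcal/mol above the reactant at its lowest located minimum, in electronic energy at M06-2X/6-31G(d)//B3LYP-D3(BJ)/def2-SVP in the gas phase. The step then ends with a reaction energy that comes to -2.0 kcal/mol between the reactant and the product, each at its lowest located minimum, in electronic energy at M06-2X/6-31G(d)//B3LYP-D3(BJ)/def2-SVP in the gas phase.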